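At the reactant end of the path, every bond still stands as drawn in the ester `O=COCCC1CCC1`. The reaction, with labels on the reacting atoms, is `C1CC([CH2:8][CH2:3][O:9][CH:4]=[O:2])C1>>[OH:2][CH:4]=[O:9].C1CC([CH:8]=[CH2:3])C1`. As drawn, from left to right, this step is an ester pyrolysis (syn elimination of an acid from a carboxylic or carbonic ester).

The ester is built from formic acid and a two-carbon chain that ends in a cyclobutane ring. The acid part centres on the formyl carbon C4, which carries one hydrogen, a double bond to O2 and a single bond to O9. O9 links C4 to C3, a methylene carbon. C3 is bonded to C8, also a methylene carbon, and one of the two hydrogens on C8 is H8. The remaining substituent on C8 is the cyclobutyl group, attached through a ring carbon that bears one hydrogen. C3 bears its two hydrogens besides O9 and C8, and the only substituent on C4 beyond its two oxygen atoms is its hydrogen.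

Two molecules leave the step: formic acid, `[O:9]=[CH:4][OH:2]`, and vinylcyclobutane, `[CH2:3]=[CH:8]C1CCC1`. One new bond forms: H8-O2. Two bonds break: H8-C8 and C3-O9. Three further bonds change their order as drawn: C8-C3 rises to a double bond, O9-C4 rises to a double bond, and C4-O2 drops to a single bond. The two oxygen atoms of the ester therefore exchange their roles. O9, the bridging oxygen of the ester, is the carbonyl oxygen of the acid, and O2, the carbonyl oxygen of the ester, is the hydroxyl oxygen of the acid and carries H8. The hydrogen H8 thus passes from a carbon atom to an oxygen atom. The four-membered ring of the reactant reappears in the alkene with all its bonds as drawn. In that product the ring is attached to C8, the inner carbon of the vinyl group, and C3 is the methylene end. At the saddle point the reacting atoms form a ring of six atoms: O2, H8, C8, C3, O9 and C4.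

Counted from the minimum at the reactant end of the path, the energies are electronic, at B3LYP-D3(BJ)/def2-SVP in the gas phase; how far a bond has come is measured by the share made of its change in Wiberg bond order from end to end of the path. The step has a barrier of 49.2 kcal/mol and a reaction energy of +11.4 kcal/mol. The saddle point in numbers: H8-O2 1.32 Å (bond order 0.35), H8-C8 1.31 Å (bond order 0.46) and C3-O9 2.01 Å (bond order 0.36). There the three forming and breaking bonds have come 52% of their way on the mean; in its class, 208 steps computed alike, the median is 53% and eight of ten lie between 50% and 55%: this step lies inside that span. Cut in two at their median reaction energy, +8.8 kcal/mol, these steps stand so: the less uphill half has its saddle points at a median of 52%, the other half at 53%: within a point of each other: in this class the two halves do not part; this step is of the more uphill half. Three classes computed alike, in the order of their median reaction energies, each with that median and with the median of how far the bonds have come at its saddle points: a 1,3-dipolar cycloaddition of a nitrile imine to a nitrile, 47 steps: -78.0 kcal/mol, 17%; a cycloreversion of a primary ozonide to a carbonyl oxide and a carbonyl compound, 32 steps: -10.1 kcal/mol, 54%; this step's class, 208 steps: +8.8 kcal/mol, 53%. A next step of this step's class has 3 points to allow for around the class's median: eight of ten or more of its steps keep within that.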